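Look at the step the way the forecaster did: `C/[N+:5]([CH2-:2])=[CH:9]\[C:1](C)=O.FC[C:7]#[CH:8]>>C[N:5]1[CH2:2][C:7](CF)=[CH:8][C@H:9]1[C:1](C)=O`. The forecaster's opening thought was that the acetyl group on C9 would pull density away from that carbon and leave C2 the more nucleophilic end, which is probably mistaken, since the acetyl group stabilises negative charge on C9 and such an enolate-like carbon is usually the nucleophilic end.

The step drawn here, read from left to right, is a 1,3-dipolar cycloaddition of an azomethine ylide to an alkyne. Partner A is `[CH2-:2]/[N+:5](C)=[CH:9]/[C:1](C)=O`, which bears C1, C2, N5 and C9, and partner B is `[CH:8]#[C:7]CF`, which bears C7 and C8.

Now read the drawing with me. In partner A, N5 carries the methylene end C2 and the carbon C9, and C9 carries the acetyl group through C1. In partner B, C7 bears the fluoromethyl group and C8 bears a hydrogen. Two bonds form, C9-C8 and C2-C7. The product is drawn with a five-membered ring that holds one nitrogen.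

What about the alkyne? The forecaster reasoned that the fluoromethyl group would polarise it and make C8 a little more electrophilic. So which forming bond should be the shorter? The forecaster expected C9-C8 to be shorter than C2-C7. It reasoned that C9 would gain stabilisation as its bond developed and that the terminal carbon C8 would be open to attack. It also argued that the fluoromethyl group would interfere with C2-C7, so that bond should stay longer.

And how high should the barrier be? The forecaster pictured the ylide as a reactive dipole and the alkyne as only weakly activated. It assumed that the binding in the complex of the two partners would add to what had to be overcome. And the look of the transition state? The forecaster assumed a strongly exothermic step, so it expected an early transition state with both forming bonds still long.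

Now you leave the structures and turn to the calculation. The path runs in one stage. At the saddle point you find a single imaginary frequency of 308i cm-1. C9-C8 makes up 38% of the stretching of the two forming bonds in the imaginary mode, and C2-C7 makes up 62% of the stretching of the two forming bonds in the imaginary mode.

Take the bond at the acetyl-bearing carbon: the optimised structure has C9-C8 measuring 2.42 Å at the transition state. The forecast of 2.25 Å for C9-C8 proved 0.17 Å too short. The other forming bond comes out with C2-C7 measuring 2.38 Å. The forecast of 2.40 Å for C2-C7 proved 0.02 Å too long, which counts as a hit. Side by side, C2-C7 at the transition state, 2.38 Å, is shorter than C9-C8, 2.42 Å. For scale, look at the other end of the path, with C9-C8 measuring 1.53 Å at the product end of the path and C2-C7 measuring 1.52 Å.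

How high is the climb? Energies are given in electronic energy at ωB97M-V/def2-TZVP//B3LYP-D3(BJ)/def2-SVP in the gas phase and a barrier is counted from the complex of the two partners, unless something else is named. Over the whole step you have a -63.3 kcal/mol reaction energy between the minima at the two ends of the path, in electronic energy at ωB97M-V/def2-TZVP//B3LYP-D3(BJ)/def2-SVP in the gas phase. The climb to the saddle point comes to a barrier of 8.8 kcal/mol above the complex of the two partners, in electronic energy at ωB97M-V/def2-TZVP//B3LYP-D3(BJ)/def2-SVP in the gas phase. The blind forecast of 12.0 kcal/mol for the barrier in electronic energy above the complex of the two partners at ωB97M-V/def2-TZVP//B3LYP-D3(BJ)/def2-SVP in the gas phase proved 3.2 kcal/mol too high.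

What does the bending of each partner cost? The electronic distortion energy of partner A at B3LYP-D3(BJ)/def2-SVP in the gas phase, 7.0 kcal/mol, and that of partner B, 7.5 kcal/mol, are about the same. Set beside these stands an electronic interaction energy of -14.6 kcal/mol between the two distorted partners at the transition state at B3LYP-D3(BJ)/def2-SVP in the gas phase.

How much charge moves between the partners? The charges are IAO charges and the bond orders are of Wiberg's kind, in the IAO basis, at B3LYP-D3(BJ)/def2-SVP. Partner A has given up 0.12 e of charge at the transition state, and partner B has taken up 0.12 e of charge at the transition state.

And how far have the bonds come? The saddle point has a bond order of 0.23 for C9-C8 at the transition state and a bond order of 0.24 for C2-C7. Of the bonds already drawn, you can read a bond order of 2.58 for C8-C7 and a bond order of 1.40 for C2-N5. On average the two forming bonds stand at 24% of their change in bond order, with a synchronicity of 0.98 at the transition state. At the transition state, C2-C7 and C9-C8 are about equally far along. The blind forecast that the transition state would be early holds: the transition state is early.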